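`COc1ccc(/[CH:4]=[CH:8]/[O:1][CH2:3][C:7]#[CH:9])cc1>>COc1ccc([C@H:4]([CH:9]=[C:7]=[CH2:3])[CH:8]=[O:1])cc1`

`Cl/[CH:4]=[CH:8]/[O:1][CH2:3][C:7]#[CH:9]>>Cl[C@H:4]([CH:9]=[C:7]=[CH2:3])[CH:8]=[O:1]`

Taken from left to right as drawn, each of the two reactions is a propargyl Claisen-type [3,3]-sigmatropic rearrangement to an allene.

The 4-methoxyphenyl member and the chloro member share one chain of six labelled atoms, C4, C8, O1, C3, C7 and C9, and the same bond changes along it. On the left-hand side of each stands a propargyl vinyl ether: C4 is double-bonded to C8, C8 carries O1, O1 is bonded to the methylene carbon C3, and C3 is joined to C7, which is triple-bonded to the terminal carbon C9. On the right-hand side stands an aldehyde whose carbonyl group consists of C8 and O1, and whose neighbouring carbon C4 carries an allene chain running C9, C7, C3. The right-hand side has a new bond, C4-C9, and the bond O1-C3 is gone. C8-O1 rises to a double bond, C3-C7 rises to a double bond, and C4-C8 drops to a single bond. C7-C9, triple on the left-hand side, is a double bond on the right-hand side. The one group that is changed stands on C4: the 4-methoxyphenyl member has a 4-methoxyphenyl group there, bonded through a ring carbon, and the chloro member has a chlorine atom. On both sides this group sits directly on C4, an atom whose bonds change.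

What is compared throughout is the electronic reaction energy in the gas phase; structures are not part of the comparison: reactants and products are those optimised at B3LYP-D3(BJ)/def2-SVP for both levels; for both members the reaction energy is taken between the reactant and the product, each at its lowest located minimum, right-hand side less left-hand side; two reaction energies within 1.0 kcal/mol of each other are too close to call; otherwise the more negative one is named as the lower.

The reaction energies at B3LYP-D3(BJ)/def2-SVP are -20.4 kcal/mol (the 4-methoxyphenyl member) and -25.7 kcal/mol (the chloro member); the chloro member's reaction energy is the lower of the two, by 5.3 kcal/mol.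

At ωB97M-V/def2-TZVP, -20.7 kcal/mol is computed as the reaction energy of the 4-methoxyphenyl member, -23.5 kcal/mol as that of the chloro member; the two differ by 2.8 kcal/mol, with the chloro member the lower.

The chloro member's reaction energy less the 4-methoxyphenyl member's equals the energy of an exchange on paper, in which the chloro member's reaction runs forwards and the 4-methoxyphenyl member's backwards.

Between B3LYP-D3(BJ)/def2-SVP and ωB97M-V/def2-TZVP the shifts in reaction energy are -0.3 kcal/mol for the 4-methoxyphenyl member, +2.2 kcal/mol for the chloro member; with its sign, the difference is -5.3 kcal/mol before and -2.8 kcal/mol after the change, 2.5 kcal/mol apart.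

The count for this class covers 80 pairs built from 55 reactions: by size, reaction energies shift by 0.8 kcal/mol in the median and differences change by 0.7 kcal/mol; eight in ten differences change by no more than 1.4 kcal/mol; ranking is possible at B3LYP-D3(BJ)/def2-SVP for 70 pairs: at ωB97M-V/def2-TZVP the ranking comes out the same in 66, opposite in none, too close to call in 4; this pair is one of the pairs counted for the class.

For one more pair from the class, the difference at B3LYP-D3(BJ)/def2-SVP serves as the estimate at ωB97M-V/def2-TZVP, to within 1.4 kcal/mol eight times out of ten; in 66 of the 70 ranked pairs the lower member stays the same; single reaction energies are shifted more, but less than twice as much: 0.8 kcal/mol against 0.7 kcal/mol in the median; whether either level is right in itself, these counts do not say.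

For this pair the rule is off by 2.5 kcal/mol, a miss outside the 1.4 kcal/mol that covers eight pairs in ten; and the chloro member keeps the lower reaction energy from B3LYP-D3(BJ)/def2-SVP to ωB97M-V/def2-TZVP.

How often such an estimate holds was counted on some computed cases of the class; for further cases it may hold less often.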